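Begin at the reactant end of the path, before any bond has started to change. Take the step as drawn, from left to right: `COC(=O)[C@@:3]12[C@@H](C)[C@H](CO)[C@@H:7]([CH:9]=[CH:5]1)[O:2][C:6]2=O>>COC(=O)[C:3]1=[CH:5][CH:9]=[CH:7][C@@H](CO)[C@@H]1C.O=[C:6]=[O:2]`. The step drawn here, read from left to right, is a retro-Diels-Alder loss of carbon dioxide from the bicyclic adduct of a 2-pyrone and an alkene.

What do you have on the left? One molecule, a bicycle with two bridgeheads, C3 and C7, and three bridges of two atoms each running between them. Trace them for yourself. One bridge is the alkene, C5 and C9, joined by a double bond, with C5 bonded to C3 and C9 bonded to C7. A second bridge is the oxygen O2 and the carbonyl carbon C6, with C6 bonded to C3 and O2 bonded to C7. The third bridge is a pair of saturated ring carbons, one carrying a methyl group, the other a hydroxymethyl group. Any two of the three bridges, taken with the bridgeheads, make a six-membered ring.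

What sits on the reacting atoms? C3 is a quaternary carbon: it carries the methyl ester group, and its other three bonds go to C5, to C6 and to the ring carbon with the methyl group. C7 carries one hydrogen, and its other bonds go to O2, to C9 and to the ring carbon with the hydroxymethyl group. C6 bears its carbonyl oxygen, and C5 and C9 carry one hydrogen each.

Which bonds have to go? Two bonds break: C3-C6 and C7-O2. Both tie the bridge of O2 and C6 to the rest of the molecule, and that bridge leaves as a unit, `O=[C:6]=[O:2]`, carbon dioxide, in which O2-C6 rises to a double bond. No new bond forms between atoms that were apart.

And what stays behind? A single six-membered ring, `COC(=O)[C:3]1=[CH:5][CH:9]=[CH:7][C@@H](CO)[C@@H]1C`. In it C3-C5 rises to a double bond, C9-C7 rises to a double bond, and C5-C9 drops to a single bond. The ring is now a diene running over C3, C5, C9 and C7, with the methyl ester group still on C3 and the two saturated carbons still bearing their methyl and hydroxymethyl groups.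

Where on the path between these two ends does the saddle point lie?

A bond's progress is the share made of its change in Wiberg bond order from end to end of the path; the energies, electronic, in the gas phase, at B3LYP-D3(BJ)/def2-SVP, count from the minimum at the reactant end of the path. 28.3 kcal/mol up to the saddle point, -15.7 kcal/mol from end to end of the path. The saddle point in numbers: C3-C6 1.81 Å (bond order 0.57) and C7-O2 2.21 Å (bond order 0.24). On the mean the two breaking bonds have come 55% of their way at the saddle point; the 246 steps of its class computed alike show a median of 54%, eight of ten between 53% and 55%: this step lies at the upper edge of that span, within a point of its end. Halved at the median of their reaction energies, -9.5 kcal/mol, these steps show a median of 54% at the saddle points of the more downhill half and of 54% in the other half: within a point of each other: in this class the two halves do not part; this step is of the more downhill half. From class to class: of the 167 classes computed alike, the third whose median reaction energies are the most downhill (-107.9 kcal/mol to -35.0 kcal/mol) has its classes' saddle points at a median of 26%, the middle third 39%, the third at the uphill end (-7.8 kcal/mol to +38.4 kcal/mol) 51%; this step's class, at -9.5 kcal/mol, is of the middle third; for related steps textbooks know this direction, the more downhill the earlier the saddle point, as the Hammond postulate. Of every 100 steps of this step's class 0 have the bond in C3-C6's place further along at the saddle point, 100 the one in C7-O2's place, and in 0 the two are level or no call can be made; in this step C7-O2 is the further along. In this step's class the bonds have come within one point of the class's median in eight of ten or more of the steps: so much to allow for on a next step of the class. On the same geometries the more reliable ωB97M-V/def2-TZVP gives this step a barrier of 36.2 kcal/mol and a reaction energy of -11.4 kcal/mol.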